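I start with what the forecaster could see. It had the structures, the bonds that change, the level and the medium. It had no number from the calculation, neither an energy nor a length. So I begin where it began, with the step as drawn: `[CH:3]#[N+:5][NH-:4].C[C:2](C)=[CH:6]Oc1ccccc1>>C[C:2]1(C)[CH:3]=[N:5][NH:4][C@H:6]1Oc1ccccc1`.

As drawn, from left to right, this step is a 1,3-dipolar cycloaddition of a nitrile imine to an alkene.

Partner A is `[CH:3]#[N+:5][NH-:4]`, which bears C3, N4 and N5, and partner B is `C[C:2](C)=[CH:6]Oc1ccccc1`, which bears C2 and C6.

I read the atoms one at a time. In partner A, N5 stands between C3 and N4. C3 carries a hydrogen, and so does N4. N5 carries a formal positive charge and N4 a formal negative one. In partner B, C2 carries two methyl groups. C6 carries one hydrogen and the phenoxy group. Two bonds form: C3-C2 and N4-C6. C2-C6 drops to a single bond, and C3-N5 drops to a double bond. The product holds a ring of five atoms: C2, C3, N5, N4 and C6. That settles the structures, and I move on.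

Now I follow the forecaster. The forecaster assumed that no bond would break, so the step should be strongly exothermic. It concluded that the transition state should be early. The forecaster reasoned that the oxygen would push electron density onto C2. It judged that this electronic match should help the step. It expected the two methyl groups on C2 to raise the barrier somewhat. The forecaster reasoned that the new bond at C2 would lag. It expected the bond at C6 to be more advanced. It reasoned that C3-C2 would be the longer forming bond at the saddle point and that N4-C6 would be the shorter one.

I turn to the calculation. The saddle point has a single imaginary frequency of 373i cm-1. The path has a single stage.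

How high is the climb? Unless something else is named, an energy here is an electronic energy at ωB97M-V/def2-TZVP on geometries from B3LYP-D3(BJ)/def2-SVP in the gas phase and a barrier is counted from the separated molecules. A first figure is a barrier of 5.5 kcal/mol at B3LYP-D3(BJ)/def2-SVP in the gas phase, in electronic energy, above the separated molecules. The second figure is a barrier of 10.2 kcal/mol at ωB97M-V/def2-TZVP//B3LYP-D3(BJ)/def2-SVP in the gas phase, in electronic energy, above the separated molecules. The blind forecast of 14.0 kcal/mol for the barrier in electronic energy above the separated molecules at ωB97M-V/def2-TZVP//B3LYP-D3(BJ)/def2-SVP in the gas phase turned out 3.8 kcal/mol too high.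

That is the height. Where does the path end? Next comes a reaction energy of -69.9 kcal/mol at ωB97M-V/def2-TZVP//B3LYP-D3(BJ)/def2-SVP in the gas phase, in electronic energy, between the separate, relaxed molecules of the two sides.

I go back to the top of the climb and ask what each partner pays. One cost is 12.6 kcal/mol of electronic energy to distort partner A into its transition-state shape at B3LYP-D3(BJ)/def2-SVP in the gas phase. The other is 7.1 kcal/mol of electronic energy to distort partner B into its transition-state shape at B3LYP-D3(BJ)/def2-SVP in the gas phase. The contact of the two partners brings an electronic interaction energy of -14.3 kcal/mol between the two distorted partners at the transition state at B3LYP-D3(BJ)/def2-SVP in the gas phase.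

Which orbital pair should I look at? The gap from the HOMO of partner A to the LUMO of partner B at B3LYP-D3(BJ)/def2-SVP, 6.2 eV, is larger than the gap from the HOMO of partner B to the LUMO of partner A at B3LYP-D3(BJ)/def2-SVP, 5.2 eV. By bond order is meant the Wiberg bond order in the IAO basis, by charge the IAO charge, at B3LYP-D3(BJ)/def2-SVP. And the charge? Partner B has given up 0.07 e of charge at the transition state, and partner A has taken up 0.07 e of charge at the transition state.

Now the geometry of the saddle point, one contact at a time. The optimised structure has a C3-C2 distance of 2.20 Å at the transition state. The forecast of 2.45 Å for C3-C2 turned out 0.25 Å too long.

I take the other contact. Here I find an N4-C6 distance of 2.60 Å. The forecast of 2.15 Å for N4-C6 turned out 0.45 Å too short.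

The closed ring has a C3-C2 distance of 1.52 Å at the product end of the path and an N4-C6 distance of 1.45 Å.

Lengths are done, so I go to the electrons. The two forming bonds show C3-C2 with a bond order of 0.29 at the transition state and N4-C6 with a bond order of 0.17. The bonds already present in the partners show C3-N5 with a bond order of 2.08, C2-C6 with a bond order of 1.54 and N5-N4 with a bond order of 1.46.

One atom is worth a look. At C3 I read -0.23 e on C3 at the reactant end of the path and then -0.14 e on C3 at the transition state.

Next I look at the motion across the saddle. C3-C2 makes up 79% of the stretching of the two forming bonds in the imaginary mode, and N4-C6 makes up 21% of the stretching of the two forming bonds in the imaginary mode. The pair has a synchronicity of 0.73 at the transition state.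

One question remains: how far have the bonds come? C3-C2 stands at 29% of its change in bond order at the transition state, and N4-C6 stands at 17% of its change in bond order. The forecast that C3-C2 would lag behind N4-C6 does not hold: C3-C2 is the shorter and more advanced of the two. The two forming bonds have made 23% of their change in bond order on average. The blind forecast that the transition state would be early holds: the transition state is early.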